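The forecaster thought first of an electrocyclic ring closure on seeing `C/[C:5](O)=[N:1]\[C:6](O)=[CH2:8]` and its product `C[C:5]1(O)[N:1]=[C:6](O)[CH2:8]1`. In the open chain, the methylene carbon C8 is doubly bonded to C6, C6 is singly bonded to N1, and N1 is doubly bonded to C5. C5 carries a methyl and a hydroxyl group, and C6 carries the second hydroxyl group. In the product the chain ends are joined, so a ring of four atoms results. C5-C8 forms as the new bond. C6-C8 drops to a single bond. C6-N1 rises to a double bond. C5-N1 drops to a single bond.

The forecaster reasoned that the two chain ends would have to twist out of conjugation for their lobes to overlap, and it reasoned that this distortion would be costly. It thought that the two hydroxyl groups would stabilise the open, conjugated form over the ring. The closure was therefore expected to cost energy overall. From that the forecaster inferred a transition state that would be late, and it expected the two ends to stand already close to each other there. For the barrier, the forecaster judged that closure of a neutral four-atom chain to a small ring should be intrinsically expensive. It expected the hydroxyl groups to add to that cost.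

Geometry comes before energy in what the calculation gives. The path runs in one stage, and the saddle point on it carries a single imaginary frequency of 513i cm-1. The calculation places C5-C8 measuring 2.14 Å at the transition state, against C5-C8 measuring 1.58 Å at the product end of the path. How far the four bonds have changed needs a definition: the charges are IAO charges and the bond orders are of Wiberg's kind, in the IAO basis, at B3LYP-D3(BJ)/def2-SVP. On that footing the calculation finds C5-C8 with a bond order of 0.47 at the transition state and C6-C8 with a bond order of 1.27. The two bonds to nitrogen appear as C6-N1 with a bond order of 1.45 and C5-N1 with a bond order of 1.21. Expressed as progress, C5-C8 stands at 47% of its change in bond order. The charges at the two ends are, by the calculation, -0.43 e on C8 at the reactant end of the path and 0.39 e on C5. At the saddle point the calculation gives -0.46 e on C8 at the transition state and 0.40 e on C5.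

The energies need a convention: unless something else is named, an energy here is an electronic energy at ωB97M-V/def2-TZVP on geometries from B3LYP-D3(BJ)/def2-SVP in the gas phase, and a barrier is counted from the minimum at the reactant end of the path. The calculation gives a barrier of 33.5 kcal/mol in electronic energy above the minimum at the reactant end of the path at ωB97M-V/def2-TZVP//B3LYP-D3(BJ)/def2-SVP in the gas phase. Across the three functionals, the same saddle point gives a barrier in electronic energy above the minimum at the reactant end of the path in the gas phase of 34.6 kcal/mol at B3LYP-D3(BJ)/def2-SVP, 35.3 kcal/mol at M06-2X/def2-TZVP and 33.5 kcal/mol at ωB97M-V/def2-TZVP. For the balance of the step the calculation gives a reaction energy of 6.0 kcal/mol in electronic energy between the minima at the two ends of the path at ωB97M-V/def2-TZVP//B3LYP-D3(BJ)/def2-SVP in the gas phase.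

The verdicts can then be taken item by item. On the height of the climb, the blind forecast of 47.0 kcal/mol for the barrier in electronic energy above the minimum at the reactant end of the path at ωB97M-V/def2-TZVP//B3LYP-D3(BJ)/def2-SVP in the gas phase came out 13.5 kcal/mol too high. On the placement of the saddle point along the path, the blind forecast that the transition state would be late does not hold: the transition state is central. On the forming bond, the blind forecast of 2.10 Å for C5-C8 at the transition state came out 0.04 Å too short, which counts as a hit.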